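For the reaction `[BH3-:1][NH3+:3].C/[N:7]=[CH:6]/c1ccoc1>>[BH2:1][NH2:3].C[NH:7][CH2:6]c1ccoc1`, which bonds change between which atoms, and what barrier does the step carry?

B1 carries three hydrogens, H1 among them, and N3 carries three hydrogens, H3 among them. B1 is bonded to N3, with a formal negative charge on B1 and a formal positive charge on N3. In the other reactant, C6 carries one hydrogen and a furan ring, and N7 carries a methyl group; C6 and N7 are joined by a double bond. The furan ring has five members, four carbons and one oxygen, and it is attached to C6 through a ring carbon with no bond to the ring oxygen. The step drawn here, read from left to right, is a transfer of two hydrogens from an amine borane to an imine.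

Two bonds break and two bonds form in this step, and all four are bonds to hydrogen. On the nitrogen side, H3-N3 breaks and the new bond H3-N7 forms. On the boron side, B1-H1 breaks and the new bond H1-C6 forms. C6-N7 drops to a single bond. The methyl group, the furan ring and the two remaining hydrogens on each of B1 and N3 have no bond that changes. The products are `[BH2:1][NH2:3]`, in which B1 and N3 each bear two hydrogens and are formally neutral, and `C[NH:7][CH2:6]c1ccoc1`, in which N7 now bears the former H3 and C6 now bears the former H1.

Both barriers are electronic energies in the gas phase, counted from the separated molecules, on geometries from B3LYP-D3(BJ)/def2-SVP. 14.0 kcal/mol at B3LYP/def2-SVP, 7.0 kcal/mol at B3LYP-D3(BJ)/def2-SVP: this step's barrier moves by -7.0 kcal/mol between the two. The class's own record, 52 steps computed alike: a median move of -7.4 kcal/mol, eight of ten from -8.0 kcal/mol to -6.5 kcal/mol: this step lies inside that span. A next step of this class computed alike: its barrier at B3LYP/def2-SVP plus the class's median, give or take 0.9 kcal/mol, is what to expect at B3LYP-D3(BJ)/def2-SVP: it held in eight of ten or more of these steps. For this step the sum is 6.6 kcal/mol and the barrier at B3LYP-D3(BJ)/def2-SVP 7.0 kcal/mol: 0.4 kcal/mol apart, within the allowance; without the median added the miss is 7.0 kcal/mol; this step is one of the 52 steps counted. B3LYP-D3(BJ)/def2-SVP puts this step's barrier too low: on the same geometries ωB97M-V/def2-TZVP gives 14.0 kcal/mol.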